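Look at the board with me and read the step from left to right: `[CH2:8]=[N+:2]=[N-:3].CC(=O)N[C:5](C)=[CH2:7]>>CC(=O)N[C@:5]1(C)[N:3]=[N:2][CH2:8][CH2:7]1`. The forecaster thought this pair would be badly matched, and that the mismatch should raise the barrier. The step drawn here, read from left to right, is a 1,3-dipolar cycloaddition of a diazo compound to an alkene. Partner A is `[CH2:8]=[N+:2]=[N-:3]`, which bears N2, N3 and C8, and partner B is `[CH2:7]=[C:5](C)NC(C)=O`, which bears C5 and C7.

Let us read the atoms off together, as you would with nothing but a pencil. C8 is the diazo carbon and N3 the terminal nitrogen of partner A. In partner B, C7 is the methylene end of the double bond, and C5 carries a methyl group and the amide nitrogen. Two bonds form, C8-C7 and N3-C5, and a five-membered ring closes with both nitrogens inside it.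

What did the forecaster see in these atoms? The forecaster reasoned that C8 should be the nucleophilic end of the dipole. It reasoned that C7 should be electron-rich too, because the amide nitrogen would push density onto it. The forecaster judged that N3 would be the electrophilic end, and that C5 would be the relatively electron-poor centre. The forecaster concluded that such an alkene would be a poor partner for this dipole, and that the barrier should stand clearly above that of a simple alkene.

What about the geometry? The forecaster expected C8-C7 to be the more advanced bond, since C7 should be easy to reach and the two termini should have the largest orbital coefficients. The N3-C5 bond was thought to lag and stay noticeably longer, because C5 would be on its way to a quaternary centre. And the position on the path? It reasoned that a strongly exothermic ring closure should put the transition state on the early side, and that the new bonds should still be long there.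

Now to the calculation. The level is ωB97M-V/def2-TZVP//B3LYP-D3(BJ)/def2-SVP in the gas phase and the energies are given in free energy (low modes after Grimme, 1 M), unless something else is named; a barrier is counted from the complex of the two partners. How high is the climb, then? On the geometries optimised at B3LYP-D3(BJ)/def2-SVP, the saddle point's and those of the minima on both sides, the barrier in free energy (low modes after Grimme, 1 M) above the complex of the two partners in the gas phase comes to 22.3 kcal/mol at B3LYP-D3(BJ)/def2-SVP, 22.7 kcal/mol at B3LYP/6-31G(d), 23.4 kcal/mol at M06-2X/6-311+G(d,p), 21.3 kcal/mol at PBE0-D3(BJ)/def2-SVP and 24.2 kcal/mol at ωB97M-V/def2-TZVP. The blind forecast of 26.0 kcal/mol for the barrier in free energy (low modes after Grimme, 1 M) above the complex of the two partners at ωB97M-V/def2-TZVP//B3LYP-D3(BJ)/def2-SVP in the gas phase was 1.8 kcal/mol too high, which counts as a hit.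

How is the cost shared between the partners? The electronic distortion energy of partner B at B3LYP-D3(BJ)/def2-SVP in the gas phase, 9.1 kcal/mol, is smaller than that of partner A, 18.4 kcal/mol. Against these distortions the partners have an electronic interaction energy of -15.2 kcal/mol between the two distorted partners at the transition state at B3LYP-D3(BJ)/def2-SVP in the gas phase. And the far end of the path? Over the whole step the calculation has a -28.1 kcal/mol reaction energy in free energy (low modes after Grimme, 1 M) between the minima at the two ends of the path at ωB97M-V/def2-TZVP//B3LYP-D3(BJ)/def2-SVP in the gas phase. Does the path pause anywhere on the way? Along the path the bonds change in one stage.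

Turn now to the new bonds, one at a time. The calculation finds C8-C7 measuring 2.19 Å at the transition state. The forecast of 2.25 Å for C8-C7 was 0.06 Å too long, which counts as a hit. Now the second new bond. In the optimised geometry you read N3-C5 measuring 2.38 Å. The forecast of 2.50 Å for N3-C5 was 0.12 Å too long, which counts as a hit.

By bond order is meant the Wiberg bond order in the IAO basis, by charge the IAO charge, at B3LYP-D3(BJ)/def2-SVP. How far have the bonds come, then? You can read a bond order of 0.37 for C8-C7 at the transition state and a bond order of 0.24 for N3-C5. C8-C7 has made 37% of its change in bond order, and N3-C5 has made 26% of its change in bond order. The two forming bonds have made 31% of their change in bond order on average. The blind forecast that the transition state would be early holds: this is an early transition state.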